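Two bonds have to break in `C[C:5]1(C)[CH2:6][N:3](c2c(F)c(F)c(F)c(F)c2F)[C:7]1=O>>C[C:5](C)=[CH2:6].O=[C:7]=[N:3]c1c(F)c(F)c(F)c(F)c1F`: C5-C7 and C6-N3.

As drawn, from left to right, this step is a [2+2] cycloreversion of a beta-lactam to an alkene and an isocyanate.

What stands on the left? One molecule, `CC1(C)CN(c2c(F)c(F)c(F)c(F)c2F)C1=O`, a beta-lactam whose four-membered ring holds one nitrogen and three carbons.

Where do the two breaking bonds lie? They lie on opposite sides of that ring, with C5-C6 and N3-C7 between them.

What stands on the right? Two separate molecules with no bond between them: the alkene `C=C(C)C`, which is isobutene, and the isocyanate `O=C=Nc1c(F)c(F)c(F)c(F)c1F`, which is pentafluorophenyl isocyanate.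

Which ring atoms end up in which product? C5 and C6 belong to the alkene, where C6 is the methylene end. N3 and C7 belong to the isocyanate, where C7 stands between N3 and the oxygen.

Which bonds are new on the product side? No pair of atoms that stood apart in the lactam becomes bonded. The two remaining ring bonds change in another way: C5-C6 rises to a double bond, and N3-C7 rises to a double bond.

What sits at the four reacting atoms? C5 carries two methyl groups and C6 two hydrogens. N3 carries the pentafluorophenyl ring, with fluorine at each of its five free carbons. C7 carries the carbonyl oxygen.

The class is one in which one molecule becomes two; a reaction energy here is the product side's energy less the reactant side's, taken between the separate, relaxed molecules of the two sides; a single level serves throughout, B3LYP-D3(BJ)/def2-SVP in the gas phase, for geometries and harmonic frequencies too; each species counts as an ideal gas at 1 atm, 298.15 K; what is called the entropy term is minus the temperature times the change of entropy: plus where entropy is lost, minus where it is gained. The electronic reaction energy of this step, 16.1 kcal/mol, becomes -0.6 kcal/mol in free energy: the correction amounts to -16.7 kcal/mol. One molecule ends as two, so vibration has turned into free motion: the entropy term alone comes to -13.9 kcal/mol; what is left of the correction, -2.8 kcal/mol, is zero-point energy and thermal enthalpy. Class aside, over 8,900 computed steps in which one molecule becomes two, none larger than 27 non-hydrogen atoms, the median correction is -15.2 kcal/mol, four in five from -17.1 kcal/mol to -13.4 kcal/mol; a step of an unknown class can go by the rule by the count of molecules: take 15.2 kcal/mol off its electronic reaction energy, with a margin of 1.9 kcal/mol. The margin is too narrow for some kinds of splitting, though, which take off about 18 kcal/mol. Counting this class alone, 46 steps give a median correction of -16.8 kcal/mol, four in five between -17.9 kcal/mol and -16.2 kcal/mol; this step lies inside that range. With the class known, take 16.8 kcal/mol off a further step's electronic reaction energy to get the one in free energy, with a margin of 1.1 kcal/mol (that range's widest reach from the median: at least four in five of the counted corrections are inside that margin); the margins told here describe the correction's spread, not the reaction energy's accuracy. Worked on this step, the rule by the count of molecules gives 0.9 kcal/mol; the calculation has -0.6 kcal/mol; the two lie 1.5 kcal/mol apart, inside the count's margin of 1.9 kcal/mol. Worked with the class's median, 16.1 kcal/mol less 16.8 kcal/mol comes to -0.7 kcal/mol, which lies 0.1 kcal/mol from the computed -0.6 kcal/mol, inside the class's margin of 1.1 kcal/mol; of the two the class's rule lands nearer.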